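`[CH2:4]=[CH:9][CH:7]=[CH2:6].O=C1C=CC(=O)[CH:5]=[C:3]1F`

Six atoms make up the ring in which the bonds change at the saddle point: C4, C9, C7 and C6 of the diene `C=CC=C`, and C3 and C5 of the fluorinated quinone `O=C1C=CC(=O)C(F)=C1`. The labelled reaction is `[CH2:4]=[CH:9][CH:7]=[CH2:6].O=C1C=CC(=O)[CH:5]=[C:3]1F>>O=C1C=CC(=O)[C@@H:5]2[CH2:6][CH:7]=[CH:9][CH2:4][C@:3]12F`. In the drawn structures, C3 carries the fluorine and C5 a hydrogen, and each of the two is joined to one carbonyl carbon of the quinone ring. The bonds C4-C3 and C6-C5 are new bonds. C4-C9 drops to a single bond, C7-C6 drops to a single bond, and C3-C5 drops to a single bond, while C9-C7 rises to a double bond. The product `O=C1C=CC(=O)[C@@]2(F)CC=CC[C@@H]12` thus holds a new six-membered carbocycle joined to the quinone ring along one shared edge, with the fluorine at one of the two carbons of that edge. The transition state treated here is the exo one.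

The saddle point and the minima on both sides were optimised at B3LYP-D3(BJ)/def2-SVP in the gas phase; every other level enters as a single point on those structures. Two questions are open. How high is the barrier at the level of the geometries? What do the other two levels give for the same step? As to conventions, what follows is electronic energy at B3LYP-D3(BJ)/def2-SVP in the gas phase wherever nothing else is named, with each barrier counted from the separated molecules.

For the barrier, keeping the structures of the saddle point and of the minima on both sides as B3LYP-D3(BJ)/def2-SVP gave them, the barrier in electronic energy above the separated molecules in the gas phase is 11.5 kcal/mol at B3LYP-D3(BJ)/def2-SVP, 21.9 kcal/mol at B3LYP/6-31G(d) and 22.3 kcal/mol at B3LYP/def2-SVP.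

The reaction energies are a separate matter. The level of the geometries yields a reaction energy in electronic energy between the separate, relaxed molecules of the two sides at B3LYP-D3(BJ)/def2-SVP in the gas phase that comes to -43.8 kcal/mol. The first single-point level returns a reaction energy in electronic energy between the separate, relaxed molecules of the two sides at B3LYP/6-31G(d)//B3LYP-D3(BJ)/def2-SVP in the gas phase that comes to -33.6 kcal/mol. The second single-point level has a reaction energy in electronic energy between the separate, relaxed molecules of the two sides at B3LYP/def2-SVP//B3LYP-D3(BJ)/def2-SVP in the gas phase that comes to -34.5 kcal/mol.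

There remain the shifts of the barrier, taken in the same order of levels. For the first comparison, set against B3LYP-D3(BJ)/def2-SVP, B3LYP/6-31G(d)//B3LYP-D3(BJ)/def2-SVP raises the barrier, counted from the separated molecules, by 10.4 kcal/mol, both in electronic energy in the gas phase. For the second, set against B3LYP-D3(BJ)/def2-SVP, B3LYP/def2-SVP//B3LYP-D3(BJ)/def2-SVP raises the barrier, counted from the separated molecules, by 10.8 kcal/mol, both in electronic energy in the gas phase.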